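`C#C[C@@H:3]([CH:8]=[CH2:1])[CH2:9][CH:7]=[CH2:2]`

A: The ring in which the bonds change has six atoms at the saddle point, and it is a chair: C1, C8, C3, C9, C7 and C2 in turn around it. The reaction as drawn runs `C#C[C@@H:3]([CH:8]=[CH2:1])[CH2:9][CH:7]=[CH2:2]>>C#C/[CH:3]=[CH:8]\[CH2:1][CH2:2][CH:7]=[CH2:9]`.

B: Take the reactant alone. What does C3 carry?

A: Four different substituents: a hydrogen, the ethynyl group, the vinyl group of C8 and C1, and the methylene carbon C9, which bears the alkene of C7 and C2.

B: Read the chain for me.

A: C1, C8, C3, C9, C7, C2, with a double bond at each end and the single bond C3-C9 in the middle. That is the skeleton of a Cope rearrangement.

B: Which atoms meet?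

A: The two terminal methylene carbons, C1 and C2. C1-C2 forms in the same step in which C3-C9 breaks.

B: And the double bonds?

A: Each moves over by one position. C8-C3 rises to a double bond and C9-C7 rises to a double bond. C1-C8 drops to a single bond and C7-C2 drops to a single bond.

B: So one bond forms, one breaks and four change order. What becomes of C3?

A: In the reactant it is a stereocentre. In the product it is an alkene carbon with a hydrogen and the ethynyl group, so the stereocentre is gone. The new alkene is drawn with the ethynyl group and C1 on the same side.

B: And C9?

A: C9 ends as the terminal methylene of a new vinyl group, with C7 as its partner. The methylene carbons C1 and C2 now link that vinyl group to C8.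

B: Does either drawn structure hold a ring?

A: Both are open chains. The ethynyl group carries no label, and its triple bond is drawn alike on both sides.

B: How high is the barrier to this reorganisation?

A: Each number in a solvent rests on single points at the gas-phase geometries, in electronic energy at B3LYP-D3(BJ)/def2-SVP, and is set against the gas phase; the barrier is counted from the minimum at the reactant end of the path; up to 0.5 kcal/mol counts as about the same. For this chair the calculation finds a barrier of 28.5 kcal/mol in the gas phase.

B: C3 is the one ring atom that carries the ethynyl group.

A: In the conductor-like model acetonitrile raises the barrier by 0.2 kcal/mol and toluene raises it by 0.1 kcal/mol: both count as about the same as in the gas phase. In SMD acetonitrile lowers the barrier by 0.2 kcal/mol and toluene lowers it by 0.3 kcal/mol: both count as about the same as in the gas phase. The conductor-like model and SMD lie within 0.5 kcal/mol of each other in the barrier, for each solvent.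

B: What of the charges at C1, C8, C3, C9, C7 and C2?

A: Charges are IAO charges. The labelled atoms are the carbons C1, C2, C3, C7, C8 and C9 as drawn: C1-C2 forms, C3-C9 breaks, C8-C3 rises to a double bond, C9-C7 rises to a double bond, C1-C8 drops to a single bond and C7-C2 drops to a single bond. At the transition state the labelled atoms bear about as much charge, signs aside, as at the reactant end of the path. Of every 100 steps computed alike whose labelled atoms bear about as much charge, signs aside, at the transition state, acetonitrile in the conductor-like model lowers the barrier in 55, leaves it about the same in 33 and raises it in 12: this step is one of the 33 with about the same barrier; in SMD acetonitrile leaves this step's barrier about the same. On the same geometries the more reliable ωB97M-V/def2-TZVP gives this step a gas-phase barrier of 35.9 kcal/mol.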